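How far along its path does the saddle point of this step lie, and does the step go with its class?

Let us start at the reactant end of the path, where no bond has started to change, and write the whole step down: `C[C:3]#[N+:6][N-:8][C:1](C1OCCO1)=[O:5]>>C[c:3]1[n:6][n:8][c:1](C2OCCO2)[o:5]1`. As drawn, from left to right, this step is a ring closure of an N-acyl nitrile imine to a 1,3,4-oxadiazole.

Take the reactant atom by atom. It holds an open chain of five reacting atoms, running C3, N6, N8, C1, O5. C3 carries a methyl group and is joined to N6 by a bond drawn triple. N6 bears the formal positive charge and N8 the formal negative charge, and these two nitrogens are bonded to each other. N8 is joined to C1 by a bond drawn single. C1 is a carbonyl carbon: O5 is attached to it by a double bond, and its remaining bond goes to a dioxolane ring. That ring is saturated and has five members, two oxygens and three carbons, and it is attached through the carbon that stands between its two oxygens. Each end of the chain therefore bears a group: the methyl group on C3, and the dioxolane ring on C1, the neighbour of O5.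

Now for the changes. The two ends of the chain meet: O5 reaches C3, and C3-O5 is the new bond. It is the one bond that forms, and no bond breaks as drawn. The other three changes are changes of order. C1-O5 drops to a single bond. N8-C1 gains double-bond character. C3-N6, drawn triple in the reactant, goes down in order and becomes a bond of the new ring.

The product is `C[c:3]1[n:6][n:8][c:1](C2OCCO2)[o:5]1`, and its new ring has five members: two carbons, two nitrogens and one oxygen. It carries no formal charges as drawn. The methyl group stays on C3 and the dioxolane ring stays on C1, with O5 now standing between those two carbons and N6 and N8 side by side across from it.

A bond's progress is the share made of its change in Wiberg bond order from end to end of the path; the energies, electronic, in the gas phase, at B3LYP-D3(BJ)/def2-SVP, count from the minimum at the reactant end of the path. 6.3 kcal/mol up to the saddle point, -31.4 kcal/mol from end to end of the path. At the saddle point C3-O5 measures 2.33 Å (bond order 0.21). There the forming bond has come 15% of its way; in its class, 97 steps computed alike, the median is 16% and eight of ten lie between 15% and 17%: this step lies at the lower edge of that span, within a point of its end. These steps split at their median reaction energy, -31.8 kcal/mol: the more downhill half has its saddle points at a median of 16%, the other half at 16%: within a point of each other: in this class the two halves do not part; this step is of the less downhill half. From class to class: of the 154 classes computed alike, the third whose median reaction energies are the most downhill (-108.0 kcal/mol to -35.0 kcal/mol) has its classes' saddle points at a median of 26%, the middle third 39%, the third at the uphill end (-10.0 kcal/mol to +38.3 kcal/mol) 51%; this step's class, at -31.8 kcal/mol, is of the middle third; for related steps textbooks know this direction, the more downhill the earlier the saddle point, as the Hammond postulate. Eight of ten or more of the steps of this step's class keep within one point of its median; allow for as much on a next step of the class. This step's reaction energy is better taken from ωB97M-V/def2-TZVP, which on the same geometries gives -39.9 kcal/mol. At ωB97M-V/def2-TZVP the median reaction energy for this step's class would be about -41 kcal/mol in place of -31.8 kcal/mol.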